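Which bonds have to be made and broken in `CC(C)O[C@@H:2]1[CH2:4][C:8](=O)[CH2:5]1>>CC(C)O[CH:2]=[CH2:5].O=[C:8]=[CH2:4]`, and what sits at the reacting atoms?

As drawn, from left to right, this step is a [2+2] cycloreversion of a cyclobutanone to a ketene and an alkene.

C4-C2 breaks, and C5-C8 breaks. C4-C8 rises to a double bond, and C2-C5 rises to a double bond. Each of these double bonds joins two atoms that are already neighbours in the ring. The reactant, `CC(C)O[CH:2]1[CH2:4][C:8](=O)[CH2:5]1`, is a cyclobutanone with an isopropoxy group on its ring. C2 carries the isopropoxy oxygen and one hydrogen, C8 is the carbonyl carbon, and C4 and C5 are the methylene carbons that link them. On the product side stand `[CH2:5]=[CH:2]OC(C)C`, isopropyl vinyl ether, whose C2 bears the oxygen and whose C5 is a methylene end, and `[CH2:4]=[C:8]=O`, ketene, in which C8 carries the oxygen and C4 is the other methylene end.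

Both levels are run on one set of geometries, from B3LYP-D3(BJ)/def2-SVP; the comparison is of electronic energies in the gas phase; each reaction energy is taken between the separate, relaxed molecules of the two sides. For this step the calculation gives a reaction energy of 21.0 kcal/mol at M06-2X/def2-TZVP and of 23.5 kcal/mol at ωB97M-V/def2-TZVP; that is a shift of +2.5 kcal/mol. Over 53 counted steps of this class, the shift has a median of +2.3 kcal/mol, eight of ten from +2.0 kcal/mol to +2.7 kcal/mol; this step is among those counted and lies inside that span. With a further step of this class in hand, the reaction energy at ωB97M-V/def2-TZVP is estimated as the one at M06-2X/def2-TZVP plus 2.3 kcal/mol, give or take 0.4 kcal/mol (how far the span above reaches from its median); the margin tells how well the one level can stand in for the other in this class, not how accurate either is. On this step: 21.0 kcal/mol plus 2.3 kcal/mol gives 23.3 kcal/mol; the value computed at ωB97M-V/def2-TZVP is 23.5 kcal/mol; the difference, 0.2 kcal/mol, is inside the margin.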